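`C[C:1](=O)[C@@:6]1(O)C[CH-:5][O+:4]=[N:8]1`

Student: In this rearrangement the acetyl group seems to hop across the ring, so how do I follow it from one carbon to the other?

Start with the bonds. C5-C1 forms and C6-C1 breaks, and those are the only two connections that differ between the drawn structures. The whole change, with labels, is `C[C:1](=O)[C@@:6]1(O)C[CH-:5][O+:4]=[N:8]1>>C[C:1](=O)[CH:5]1C[C:6](O)=[N:8][O:4]1`.

Look at the reactant, `C[C:1](=O)[C@@:6]1(O)C[CH-:5][O+:4]=[N:8]1`. It is a five-membered ring. C6 carries a hydroxyl group and the acetyl group, whose carbonyl carbon is C1. One methylene carbon separates C6 from C5. C5 is drawn with a negative formal charge and is attached to O4, which is drawn with a positive formal charge and a double bond to N8. N8 closes the ring back to C6.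

Now the product, `C[C:1](=O)[CH:5]1C[C:6](O)=[N:8][O:4]1`. The ring atoms are the same five, and the ring is still five-membered. The acetyl carbon C1 now sits on C5, and no formal charges are drawn. C6 keeps its hydroxyl group, and C6-N8 rises to a double bond. The double bond that was drawn between O4 and N8 has become a single one.

So the acetyl group travels from one ring carbon to another, past the methylene between them. That leaves several things open. How are the two bonds to C1 doing at the start of the stretch in which they change, and how are they doing at its middle? Where on that stretch does the transition state lie? Does the path have one stage or several? And how high is the climb?

Two conventions are needed for the answers. On energies: unless something else is named, an energy here is an electronic energy at B3LYP-D3(BJ)/def2-SVP in the gas phase, and a barrier is counted from the minimum at the reactant end of the path. On bonding: by bond order is meant the Wiberg bond order in the IAO basis.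

Begin at the reactant end of the stretch and watch C1, which there is still held by C6 while C5 stands across the ring from it. In the calculation, 2% into the stretch of the path in which the bonds change, the electronic energy at B3LYP-D3(BJ)/def2-SVP in the gas phase stands at 13.7 kcal/mol above the minimum at the reactant end of the path; C5-C1 is 2.77 Å long (bond order 0.04), C6-C1 is 1.62 Å long (0.82).

Next, keep your eye on the same two distances and go to the middle of the stretch, where C1 lies between its old partner and its new one. There, 50% into that stretch the energy stands at 17.8 kcal/mol; C5-C1 is 2.26 Å long (bond order 0.41), C6-C1 is 2.05 Å long (0.31).

You can also ask of each bond on its own where it passes its midpoint. For the one being made, C5-C1 is half changed at 54% of the stretch of the path in which the bonds change. For the one being given up, C6-C1 is half changed at 42% of that stretch.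

Where is the top of the path in all this? According to the computed path, the transition state lies at 38% of that stretch. As a description of that position, judged by how far the bond changes have come, the transition state is early. On the number of stages, the path runs in one stage.

What remains is the height of the climb. The path's own saddle point corresponds to a 20.8 kcal/mol barrier in electronic energy above the minimum at the reactant end of the path at B3LYP-D3(BJ)/def2-SVP in the gas phase. Re-evaluating the energy on the same geometries yields a 22.2 kcal/mol barrier in electronic energy above the minimum at the reactant end of the path at ωB97M-V/def2-TZVP//B3LYP-D3(BJ)/def2-SVP in the gas phase.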